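The ring of atoms in which the bonds change has six members at the saddle point of `CO[c:7]1o[cH:6][cH:9][cH:1]1.COC(=O)C[CH:5]=[O:3]>>COC(=O)C[C@H:5]1[C@@:7]2(OC)O[C@H:6]([CH:9]=[CH:1]2)[O:3]1`, and it runs through C7, C1, C9, C6, O3 and C5; the transition state is exo. The step drawn here, read from left to right, is a hetero-Diels-Alder reaction of a diene with a heterodienophile. The diene `CO[c:7]1[cH:1][cH:9][cH:6]o1` is a five-membered ring in which C7, bearing the methoxy group, and C6 both stand next to the ring oxygen. The heterodienophile `COC(=O)C[CH:5]=[O:3]` offers its aldehyde group, C5 and O3, and carries a methyl ester group on the methylene carbon attached to C5. Two bonds form: C7-C5 and C6-O3. C7-C1, C9-C6 and C5-O3 each drop to a single bond, and C1-C9 rises to a double bond. In the product `COC(=O)C[C@@H:5]1[O:3][C@H:6]2[CH:9]=[CH:1][C@:7]1(OC)O2`, C7 and C6 are linked through the original ring oxygen, through C5 and O3, and through C1 and C9.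

The saddle point and the minima on both sides were optimised at B3LYP-D3(BJ)/def2-SVP, and each further level is a single point on those structures. How far does the barrier differ from that level at each of the others, and what value does it take at each? How do the two sides of the step stand in energy? What follows is electronic energy at B3LYP-D3(BJ)/def2-SVP in the gas phase, with each barrier counted from the separated molecules, wherever nothing else is named.

The first single-point level brings a new basis set to the same hybrid functional and drops the dispersion correction: going from B3LYP-D3(BJ)/def2-SVP to B3LYP/6-31G(d)//B3LYP-D3(BJ)/def2-SVP, in electronic energy in the gas phase, raises the barrier, counted from the separated molecules, by 7.3 kcal/mol. Another functional enters on that basis set: going from B3LYP-D3(BJ)/def2-SVP to M06-2X/6-31G(d)//B3LYP-D3(BJ)/def2-SVP, in electronic energy in the gas phase, moves the barrier, counted from the separated molecules, by 0.1 kcal/mol: the two values count as about the same. The next level differs from that one in its basis set alone: going from B3LYP-D3(BJ)/def2-SVP to M06-2X/def2-TZVP//B3LYP-D3(BJ)/def2-SVP, in electronic energy in the gas phase, raises the barrier, counted from the separated molecules, by 4.5 kcal/mol. One further level returns to the basis set of the geometry's own level: going from B3LYP-D3(BJ)/def2-SVP to ωB97X-D/def2-SVP//B3LYP-D3(BJ)/def2-SVP, in electronic energy in the gas phase, raises the barrier, counted from the separated molecules, by 2.4 kcal/mol.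

Now the barriers themselves, with one further level among them. Keeping the structures of the saddle point and of the minima on both sides as B3LYP-D3(BJ)/def2-SVP gave them, the barrier in electronic energy above the separated molecules in the gas phase is 20.8 kcal/mol at B3LYP-D3(BJ)/def2-SVP, 28.1 kcal/mol at B3LYP/6-31G(d), 20.7 kcal/mol at M06-2X/6-31G(d), 25.3 kcal/mol at M06-2X/def2-TZVP, 21.8 kcal/mol at PBE0-D3(BJ)/def2-TZVP and 23.2 kcal/mol at ωB97X-D/def2-SVP.

The energy between the two sides of the step comes next. For the geometry's own level, the calculation returns a -0.5 kcal/mol reaction energy at B3LYP-D3(BJ)/def2-SVP in the gas phase, in electronic energy, between the separate, relaxed molecules of the two sides. In the same order of levels there follows a 5.3 kcal/mol reaction energy at B3LYP/6-31G(d)//B3LYP-D3(BJ)/def2-SVP in the gas phase, in electronic energy, between the separate, relaxed molecules of the two sides, and then a -7.8 kcal/mol reaction energy at M06-2X/6-31G(d)//B3LYP-D3(BJ)/def2-SVP in the gas phase, in electronic energy, between the separate, relaxed molecules of the two sides. The series continues with a -2.2 kcal/mol reaction energy at M06-2X/def2-TZVP//B3LYP-D3(BJ)/def2-SVP in the gas phase, in electronic energy, between the separate, relaxed molecules of the two sides and a -3.7 kcal/mol reaction energy at PBE0-D3(BJ)/def2-TZVP//B3LYP-D3(BJ)/def2-SVP in the gas phase, in electronic energy, between the separate, relaxed molecules of the two sides. It closes with a -4.2 kcal/mol reaction energy at ωB97X-D/def2-SVP//B3LYP-D3(BJ)/def2-SVP in the gas phase, in electronic energy, between the separate, relaxed molecules of the two sides.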